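Consider the groups around the reacting atoms in `c12c(cccc1)OC([C:1](C2=O)=[CH2:9])(C)C.C1CCCC[CH:3]1>>c1ccc2c(c1)OC(C)(C)[C:1](C2=O)[CH2:9][CH:3]1CCCCC1`. In the substrate, C9 is a methylene carbon carrying two hydrogens and doubly bonded to C1. C1 has two further neighbours: a carbonyl carbon and a carbon bearing two methyl groups and the ring oxygen. The substrate holds a six-membered oxygen-containing ring fused to a benzene ring. In the cyclohexyl radical, C3 is the ring carbon with one hydrogen and the unpaired electron, flanked by two ring methylene groups.

The step is an addition of a carbon radical at the methylene end of an alkene that bears a carbonyl group.

One new bond, C9-C3, forms, and no bond is drawn as breaking. C9-C1 falls to a single bond. In the product as drawn, the unpaired electron stands on C1, next to the carbonyl carbon.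

Three questions are open. How long is C9-C3 at the saddle point? How much has C9-C1 stretched there? How high is the barrier, and where does the step end?

The reactant side has C9-C1 of length 1.33 Å at the path's reactant end. The optimised saddle point shows a C9-C3 distance of 2.35 Å at the saddle, alongside C9-C1 measuring 1.35 Å at the saddle. The product side shows C9-C3 measuring 1.55 Å at the path's end, alongside C9-C1 measuring 1.49 Å at the path's product end.

For the energies, the scale is gas-phase free energy (298 K, 1 atm, low modes after Grimme), from the partners' complex. The neural network potential OrbMol v2 provided both geometries and energies. The addition of C3 to C9 has a 6.3 kcal/mol barrier. For the whole step, the computation shows a reaction energy that comes to -21.1 kcal/mol from start to end of the path. One arrangement and conformer of the partners was followed, and a lower one is not ruled out. The potential was trained to match ωB97M-V with def2-TZVPD.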